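Note to self, groups on the reacting atoms straight from the drawing, `CCO[C:3](=[CH2:6])[CH2:4][O:5][S@:8](=O)c1ccccc1>>CCO[C:3]([CH2:6][S:8](=O)(c1ccccc1)=[O:5])=[CH2:4]`: on the left, C3 carries an ethoxy group and stands between two methylene carbons, C4 and C6; C4 carries O5, and O5 links to S8, which bears a phenyl ring and a doubly bonded oxygen. As drawn, from left to right, this step is a [2,3] rearrangement of an allyl sulfinate to an allyl sulfone. In the left-hand molecule, C3 and C6 share the double bond, and C6 is a methylene end with nothing on it but hydrogens. C4 is held by single bonds to C3 and O5. S8 has its configuration marked in the structure, a stereocentre as drawn. Walk the chain C6, C3, C4, O5, S8: five atoms, with C6 at one end and S8 at the other. In the right-hand molecule, S8 sits on C6 and carries the phenyl ring and two doubly bonded oxygens, one of them O5, and the drawing has no stereo mark on this sulfur. C6-S8 is the new bond, joining the two ends of that chain. C4-O5 is lost, and C4 is now the methylene end. C3-C4 rises to a double bond. C6-C3 drops to a single bond, and C6 now stands between C3 and S8. O5-S8 rises to a double bond. The energies are electronic, in the gas phase; one set of geometries, optimised at B3LYP-D3(BJ)/def2-SVP, serves both levels; a reaction energy is the difference between the reactant and the product, each at its lowest located minimum. The reaction energy of this step is 3.6 kcal/mol at B3LYP-D3(BJ)/def2-SVP, -11.1 kcal/mol at B3LYP-D3(BJ)/def2-TZVP: the reaction energy shifts by -14.7 kcal/mol; the reaction energy's sign turns between the two levels. In this class, with 98 steps counted, the same change of level shifts the reaction energy by -14.5 kcal/mol in the median, by -15.4 kcal/mol to -12.7 kcal/mol in eight of ten; this step is not among those counted; it lies inside that span. On a further step of the class, the estimate of the reaction energy at B3LYP-D3(BJ)/def2-TZVP is the value at B3LYP-D3(BJ)/def2-SVP less 14.5 kcal/mol, usually to within 1.8 kcal/mol, as far as that span reaches from the median; the margin tells how well the one level can stand in for the other in this class, not how accurate either is. Worked on this step, 3.6 kcal/mol less 14.5 kcal/mol makes -10.9 kcal/mol; the calculation at B3LYP-D3(BJ)/def2-TZVP has -11.1 kcal/mol; the difference, 0.2 kcal/mol, is inside the margin; without the median shift the two values lie 14.7 kcal/mol apart.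

How often such an estimate holds was counted on some computed cases of the class; for further cases it may hold less often.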